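The forecaster could see the two drawn molecules, the product, the list of bonds that change, and the level and medium of the calculation to come; it could see no energy, no length and no bond order. As to the molecules, partner A is `C[CH:1]=O`, which bears C1 and H1, and partner B is `C[N:4]=[C:9]=N`, which bears N4 and C9. The labelled reaction is `C[N:4]=[C:9]=N.C[CH:1]=O>>[H]/N=[C:9](/[NH:4]C)[C:1](C)=O`. Read off the drawing, the formyl hydrogen H1 leaves C1 and ends on N4, while C1 becomes attached to C9, the central carbon of partner B. In terms of bonds, C9-C1 forms, N4-H1 forms and C1-H1 breaks, and the reacting atoms make up a ring of four atoms at the transition state.

From this ring the forecaster reasoned toward the barrier. It reasoned that a hydrogen shared between two partners that are themselves joining up would have poor orbital overlap in so tight a ring. The forecaster thought that the methyl group on N4 would help that nitrogen to take up the hydrogen, and it thought that C9 would accept the incoming carbon readily. With no catalyst and no polar medium to support a separation of charge, the climb was nevertheless expected to be costly. For the geometry, the hydrogen was expected to lie roughly midway between C1 and N4, with the old bond stretched and the new one not yet contracted to its final value. The forecaster assumed that bond making and bond breaking would go hand in hand and that the release of energy would be moderate, so it expected a central transition state.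

Geometry comes before energy. On the side of the hydrogen's arrival, the optimised saddle point has N4-H1 at 1.27 Å at the transition state, against N4-H1 at 1.01 Å at the product end of the path. The blind forecast of 1.35 Å for N4-H1 at the transition state was 0.08 Å too long, which counts as a hit. The bond that the hydrogen leaves starts with C1-H1 at 1.12 Å at the reactant end of the path and is found with C1-H1 at 1.48 Å at the transition state. For this second length, the forecast of 1.40 Å for C1-H1 was 0.08 Å too short, which counts as a hit. The carbon-carbon contact stands with C9-C1 at 2.16 Å.

How far each bond has come is a matter of bond orders, and here the charges are IAO charges and the bond orders are of Wiberg's kind, in the IAO basis, at B3LYP-D3(BJ)/def2-SVP. In these terms C1-H1 stands at 64% of its change in bond order at the transition state, and N4-H1 stands at 49% of its change in bond order. For the carbon-carbon bond, C9-C1 stands at 29% of its change in bond order. Bond breaking thus runs ahead of bond making, so the two go less closely hand in hand than the forecaster assumed. Over all of them, the three forming and breaking bonds have made 47% of their change in bond order on average. On the place of the saddle point along the path: the blind forecast that the transition state would be central holds: this is a central transition state.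

The motion across the saddle point has a single imaginary frequency of 2132i cm-1.

There remains the height of the climb. A convention is needed for it: unless something else is named, an energy here is an electronic energy at ωB97M-V/def2-TZVP on geometries from B3LYP-D3(BJ)/def2-SVP in the gas phase, and a barrier is counted from the complex of the two partners. The end of the path lies at a -24.3 kcal/mol reaction energy in electronic energy between the minima at the two ends of the path at ωB97M-V/def2-TZVP//B3LYP-D3(BJ)/def2-SVP in the gas phase. For the climb itself the calculation finds a barrier of 75.0 kcal/mol in electronic energy above the complex of the two partners at ωB97M-V/def2-TZVP//B3LYP-D3(BJ)/def2-SVP in the gas phase. Set against that number, the blind forecast of 38.0 kcal/mol for the barrier in electronic energy above the complex of the two partners at ωB97M-V/def2-TZVP//B3LYP-D3(BJ)/def2-SVP in the gas phase was 37.0 kcal/mol too low.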